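The first thought on seeing the structures starts from the step as drawn: `C[C:1]1=[CH:9][C@@:8]2(c3ccccc3)[CH:4]=[CH:3][C@@H:2]1[C:6](=O)[O:11]2>>O=[C:6]=[O:11].C[c:1]1[cH:2][cH:3][cH:4][c:8](-c2ccccc2)[cH:9]1`. The step drawn here, read from left to right, is a retro-Diels-Alder loss of carbon dioxide from the bicyclic adduct of a 2-pyrone and an alkyne. The skeleton is bicyclic, and three two-atom bridges join C2 to C8: C1 and C9, C3 and C4, and the lactone unit of C6 and O11. C1 bears a methyl group, C8 bears a phenyl group, and C2 carries one hydrogen. C6 carries the carbonyl oxygen and is bonded to O11, so these atoms leave as carbon dioxide. Two bonds break, C2-C6 and C8-O11, and the six carbons left behind make up the ring of the product: C1, C2, C3, C4, C8 and C9.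

The forecaster pictured the lactone bridge leaving as a small, very stable molecule. The forecaster reasoned that the six remaining carbons would become an aromatic ring, and it judged the step to be strongly downhill. The transition state should therefore come early on the path. The forecaster judged the carbon-carbon bond to the carbonyl carbon to be the weaker of the two, and it expected C2-C6 to lengthen the more readily. The phenyl group on C8 was thought to support C8-O11 as it loosened, and that bond should stretch somewhat less. The forecaster expected both bonds to stay short of full separation at the transition state. The forecaster expected the loss of carbon dioxide to be accessible on gentle heating. It reasoned that the new aromatic ring would ease the barrier, and it thought the phenyl and methyl groups would each donate a little into the forming ring.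

Now the geometry, bond by bond. In the calculation the lactone starts with a C2-C6 distance of 1.55 Å at the reactant end of the path, and the saddle point has a C2-C6 distance of 1.67 Å at the transition state. The forecast of 2.25 Å for C2-C6 came out 0.58 Å too long. The other breaking bond shows a C8-O11 distance of 1.47 Å at the reactant end of the path and a C8-O11 distance of 1.92 Å at the transition state. The forecast of 2.05 Å for C8-O11 came out 0.13 Å too long, which counts as a hit. The guess that C2-C6 would lengthen the more readily does not hold: C8-O11 has stretched further.

The charges are IAO charges and the bond orders are of Wiberg's kind, in the IAO basis, at B3LYP-D3(BJ)/def2-SVP. How far have the two breaking bonds come? In the computed structure, C2-C6 has made 19% of its change in bond order at the transition state, and C8-O11 has made 48% of its change in bond order. The two breaking bonds have made 34% of their change in bond order on average. The blind forecast that the transition state would be early holds: the saddle point is early. The bond order of C8-O11 at the transition state, 0.46, is smaller than that of C2-C6, 0.74. Along the path C2-C6 lags behind C8-O11. The path has a single stage, with a synchronicity of 0.57 at the transition state.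

Around the carbon ring, the two drawn double bonds carry a bond order of 1.77 for C3-C4 at the transition state and a bond order of 1.71 for C1-C9. The ring bonds at C2 show a bond order of 1.07 for C2-C3 and a bond order of 1.04 for C2-C1. Those at C8 show a bond order of 1.11 for C4-C8 and a bond order of 1.12 for C8-C9. The departing oxygen carries -0.34 e on O11 at the reactant end of the path and then -0.42 e on O11 at the transition state.

The remaining question is energy. The level is ωB97M-V/def2-TZVP//B3LYP-D3(BJ)/def2-SVP in the gas phase and the energies are given in electronic energy, unless something else is named; a barrier is counted from the minimum at the reactant end of the path. Across the whole step the calculation has a -46.4 kcal/mol reaction energy in electronic energy between the minima at the two ends of the path at ωB97M-V/def2-TZVP//B3LYP-D3(BJ)/def2-SVP in the gas phase. How high is the climb to the saddle point? Keeping the structures of the saddle point and of the minima on both sides as B3LYP-D3(BJ)/def2-SVP gave them, the barrier in electronic energy above the minimum at the reactant end of the path in the gas phase is 10.8 kcal/mol at B3LYP-D3(BJ)/def2-SVP, 10.2 kcal/mol at B3LYP/6-31G(d), 17.1 kcal/mol at M06-2X/6-31G(d), 14.2 kcal/mol at ωB97X-D/def2-TZVP and 15.4 kcal/mol at ωB97M-V/def2-TZVP. The blind forecast of 28.0 kcal/mol for the barrier in electronic energy above the minimum at the reactant end of the path at ωB97M-V/def2-TZVP//B3LYP-D3(BJ)/def2-SVP in the gas phase came out 12.6 kcal/mol too high.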